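Notes to self on what "the barrier" means for this step. Start from the drawing, `Fc1ccc(/[CH:4]=[CH:6]/[O:8][CH2:7][CH:3]=[CH2:1])cc1>>Fc1ccc([C@@H:4]([CH2:1][CH:3]=[CH2:7])[CH:6]=[O:8])cc1`. C4 carries the fluorophenyl ring and is double-bonded to C6, which sits on O8. On the other side of O8 comes the methylene C7, then C3 and the terminal methylene C1, with nothing but hydrogens on that allyl part. C4-C1 forms and O8-C7 breaks. C6-O8 rises to a double bond, C7-C3 rises to a double bond, C4-C6 drops to a single bond and C3-C1 drops to a single bond. The reacting atoms form a ring of six atoms at the transition state, chair in shape.

The forecaster reasoned that the aryl ring conjugates with the double bond at C4 and should steady the reactant, which would push the barrier up somewhat. It reasoned that the same ring should also steady the transition state, so that the two effects would largely cancel. The fluorine was thought to be too remote to count. For the reaction energy the forecaster argued that the new carbonyl group should pay for the bonds given up, and that the lost conjugation would take back only a part of the release.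

Convention before any number: energies are given in electronic energy at ωB97M-V/def2-TZVP//B3LYP-D3(BJ)/def2-SVP in the gas phase, unless something else is named, and a barrier is counted from the reactant at its lowest located minimum. The saddle point then stands at a barrier in electronic energy above the reactant at its lowest located minimum at ωB97M-V/def2-TZVP//B3LYP-D3(BJ)/def2-SVP in the gas phase that comes to 31.3 kcal/mol. On the height of the climb, the blind forecast of 28.5 kcal/mol for the barrier in electronic energy above the reactant at its lowest located minimum at ωB97M-V/def2-TZVP//B3LYP-D3(BJ)/def2-SVP in the gas phase lies 2.8 kcal/mol under the calculated value. The two sides are separated by a reaction energy of -16.5 kcal/mol in electronic energy between the separate, relaxed molecules of the two sides at ωB97M-V/def2-TZVP//B3LYP-D3(BJ)/def2-SVP in the gas phase. The blind forecast of -18.0 kcal/mol for the reaction energy in electronic energy between the separate, relaxed molecules of the two sides at ωB97M-V/def2-TZVP//B3LYP-D3(BJ)/def2-SVP in the gas phase lies 1.5 kcal/mol under the calculated value and counts as a hit.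

Now the kinds of energy. With the vibrational ground state counted in, going from electronic energy to electronic energy with zero-point energy at B3LYP-D3(BJ)/def2-SVP in the gas phase lowers the barrier, counted from the reactant at its lowest located minimum, by 1.4 kcal/mol. For the enthalpy, going from electronic energy to enthalpy at B3LYP-D3(BJ)/def2-SVP in the gas phase lowers the barrier, counted from the reactant at its lowest located minimum, by 1.9 kcal/mol. For the free energy, going from electronic energy to free energy (harmonic, 1 atm) at B3LYP-D3(BJ)/def2-SVP in the gas phase moves the barrier, counted from the reactant at its lowest located minimum, by 0.2 kcal/mol, which counts as about the same. The standard state of a free energy for dissolved species is a fixed concentration of one mole per litre for every species, in place of a fixed gas pressure. With the low modes treated after Grimme and that standard state, the calculation arrives at a barrier in free energy (low modes after Grimme, 1 M) above the reactant at its lowest located minimum at ωB97M-V/def2-TZVP//B3LYP-D3(BJ)/def2-SVP in the gas phase that comes to 30.9 kcal/mol.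

Now the levels, same geometries throughout: with the saddle point and the minima on both sides kept as optimised at B3LYP-D3(BJ)/def2-SVP, the barrier in electronic energy above the reactant at its lowest located minimum in the gas phase comes to 25.9 kcal/mol at B3LYP-D3(BJ)/def2-SVP, 32.3 kcal/mol at M06-2X/def2-TZVP, 30.3 kcal/mol at ωB97X-D/6-311+G(d,p), 32.8 kcal/mol at ωB97X-D/def2-SVP and 31.3 kcal/mol at ωB97M-V/def2-TZVP. Against the level of the geometry itself, going from B3LYP-D3(BJ)/def2-SVP to M06-2X/def2-TZVP//B3LYP-D3(BJ)/def2-SVP, in electronic energy in the gas phase, raises the barrier, counted from the reactant at its lowest located minimum, by 6.4 kcal/mol. As a second shift of this sort, going from B3LYP-D3(BJ)/def2-SVP to ωB97X-D/def2-SVP//B3LYP-D3(BJ)/def2-SVP, in electronic energy in the gas phase, raises the barrier, counted from the reactant at its lowest located minimum, by 6.9 kcal/mol.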